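Start with the reactant as drawn, `CC(=O)c1ccc([CH2:9]/[CH:6]=[CH:8]\[CH:1]=[CH2:2])cc1`. Its chain has five carbons, in the order C9, C6, C8, C1, C2. C9 carries a benzene ring, two hydrogens, of which H9 is the one that moves, and C6. The ring bears an acetyl group para to C9. C6, C8 and C1 carry one hydrogen each, and C2 is a methylene end. C6-C8 and C1-C2 are the double bonds, C8-C1 is the single bond between them, and C9 and C1 stand cis on C6-C8.

Which bonds must change? H9-C9 breaks and H9-C2 forms. C9-C6 rises to a double bond, and C8-C1 rises to a double bond. C6-C8 drops to a single bond, and C1-C2 drops to a single bond. C2 becomes a methyl carbon, and C9 becomes an alkene carbon attached to the ring. The ring and the acetyl group are drawn alike on both sides of the arrow.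

Where is the fork? Both paths break and form the same two bonds to H9, so they differ by name and by product. The inward one-five shift leads to the ZZ-alkene `[CH3:2]/[CH:1]=[CH:8]\[CH:6]=[CH:9]/c1ccc(C(C)=O)cc1`, and the outward one-five shift leads to the EZ-alkene `[CH3:2]/[CH:1]=[CH:8]\[CH:6]=[CH:9]\c1ccc(C(C)=O)cc1`. On the C9-C6 double bond, the aryl ring and C8 stand cis in the ZZ-alkene and trans in the EZ-alkene. On the C8-C1 double bond, C6 and C2 stand cis in both products.

What should tell the two paths apart? The forecaster reasoned that the one choice left would lie in the orientation of the aryl ring on C9. The forecaster mistakenly pictured the inward ring pressed against the hydrogen on C8, which in the cyclic transition state of such a shift points away from that ring. It also reasoned that the inward ring would lose part of its conjugation with the forming C9-C6 double bond. The outward ring should stay clear of the chain and nearly coplanar with it. The forecaster expected that the outward path would have the lower barrier. The forecaster judged that the inward ring's penalty and lost conjugation would fix the size of the gap.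

Now the barriers. The level is ωB97M-V/def2-TZVP//B3LYP-D3(BJ)/def2-SVP in the gas phase, the energies are given in electronic energy and a barrier is counted from the reactant at its lowest located minimum, unless something else is named. The blind forecast that the outward one-five shift to EZ-alkenes path would have the lower barrier holds: the barrier in electronic energy above the reactant at its lowest located minimum at ωB97M-V/def2-TZVP//B3LYP-D3(BJ)/def2-SVP in the gas phase on the outward one-five shift to EZ-alkenes path, 35.3 kcal/mol, is lower than that on the inward one-five shift to ZZ-alkenes path, 37.7 kcal/mol.

How do the two paths stand against each other? The outward one-five shift to EZ-alkenes path is favoured over the inward one-five shift to ZZ-alkenes path, of the paths computed, and the barrier in electronic energy above the reactant at its lowest located minimum at ωB97M-V/def2-TZVP//B3LYP-D3(BJ)/def2-SVP in the gas phase of the outward one-five shift to EZ-alkenes path lies 2.4 kcal/mol below that of the inward one-five shift to ZZ-alkenes path. The blind forecast of 3.0 kcal/mol for the gap by which the outward one-five shift to EZ-alkenes path would lie below the other, both barriers taken in electronic energy above the reactant at its lowest located minimum at ωB97M-V/def2-TZVP//B3LYP-D3(BJ)/def2-SVP in the gas phase, came out 0.6 kcal/mol too large, which counts as a hit.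

What do the two transition states look like? Bond orders are Wiberg bond orders in the IAO basis and charges are IAO charges, at B3LYP-D3(BJ)/def2-SVP. Take the inward path. H9-C2 at the transition state of the inward one-five shift to ZZ-alkenes path, 1.44 Å, and H9-C9, 1.45 Å, are about the same, and at the transition state of the inward one-five shift to ZZ-alkenes path, H9-C9 and H9-C2 are about equally far along. The outward path comes next: at the transition state of the outward one-five shift to EZ-alkenes path, H9-C9 and H9-C2 are about equally far along. As for where the saddle point stands on each path, the transition state is central in both paths.

Set side by side, the two paths are about the same in the H9-C2 distance, the H9-C9 distance, the charge on H9, the charge on C9 and the charge on C2, all at the transition state.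

Now the two products. The reaction energy in electronic energy between the reactant and the product, each at its lowest located minimum at ωB97M-V/def2-TZVP//B3LYP-D3(BJ)/def2-SVP in the gas phase on the outward one-five shift to EZ-alkenes path, -4.7 kcal/mol, is lower than that on the inward one-five shift to ZZ-alkenes path, -2.3 kcal/mol.

What does the level of the geometries give for the two barriers? The barrier in electronic energy above the reactant at its lowest located minimum at B3LYP-D3(BJ)/def2-SVP in the gas phase on the outward one-five shift to EZ-alkenes path, 30.8 kcal/mol, is lower than that on the inward one-five shift to ZZ-alkenes path, 33.1 kcal/mol.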